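`COC(=O)[C:8]1=[CH:7][CH:9]=[CH:1]C1.FC(F)(F)[CH:2]=[O:3]>>COC(=O)[C@@:8]12C[C@@H:1]([CH:9]=[CH:7]1)[O:3][C@@H:2]2C(F)(F)F`

`COC(=O)[C:8]1=[CH:7][CH:9]=[CH:1]C1.C[CH:2]=[O:3]>>COC(=O)[C@:8]12C[C@H:1]([CH:9]=[CH:7]1)[O:3][C@H:2]2C`

Taken from left to right as drawn, the one reaction is a hetero-Diels-Alder reaction of a diene with a heterodienophile and so is the other.

A single change separates the two reactions: the trifluoromethyl member carries a trifluoromethyl group on C2, and the methyl member carries a methyl group there. The left-hand side of each reaction holds two separate molecules. One is a five-membered carbocycle with the double bonds C8-C7 and C9-C1, an ester group on C8 and a ring methylene group between C1 and C8. The other is an aldehyde, with the carbonyl bond C2-O3 and one hydrogen on C2. The right-hand side holds one bicyclic molecule. Two bonds are new in it, C8-C2 and C1-O3, and they close a six-membered ring of C8, C7, C9, C1, O3 and C2, which the methylene group spans as a one-carbon bridge between C1 and C8. C2-O3 drops to a single bond, as do C8-C7 and C9-C1, and C7-C9 rises to a double bond. No connection between two atoms is gone. The changed group stands on C2 on both sides: on the carbonyl carbon on the left, and on the right on a ring carbon bonded to C8 and O3. C2 is itself an atom whose bonds change, so the group sits directly on such an atom.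

Which member has the lower, that is the more negative, reaction energy is said only for differences above 1.0 kcal/mol; neither the kind of energy nor the level changes: each number is an electronic reaction energy at B3LYP-D3(BJ)/def2-SVP; a reaction energy is, for both members, the difference between the separate, relaxed molecules of the two sides, left-hand side subtracted from right-hand side; the four numbers rest on the structures optimised in the gas phase. For the reaction energy in the gas phase the calculation returns -14.0 kcal/mol for the trifluoromethyl member and -4.2 kcal/mol for the methyl member; the difference comes to 9.8 kcal/mol, and the lower value belongs to the trifluoromethyl member. In a conductor-like polarizable continuum model of toluene, -12.9 kcal/mol is computed as the reaction energy of the trifluoromethyl member, -2.6 kcal/mol as that of the methyl member: a difference of 10.3 kcal/mol, and the trifluoromethyl member lies lower. Run the methyl member's reaction forwards and the trifluoromethyl member's backwards, on paper: the energy of that exchange is the methyl member's reaction energy less the trifluoromethyl member's. The trifluoromethyl member's reaction energy shifts by +1.1 kcal/mol between the gas phase and the conductor-like model of toluene; the methyl member's shifts by +1.6 kcal/mol; the difference was +9.8 kcal/mol and becomes +10.3 kcal/mol: a change of 0.5 kcal/mol. From 470 reactions of this class 479 pairs were formed and counted: by size, reaction energies shift by 1.1 kcal/mol in the median and differences change by 0.3 kcal/mol; eight in ten differences change by no more than 0.7 kcal/mol; of 337 pairs with a lower member in the gas phase, that member is still the lower in the conductor-like model of toluene in 324, the other one in none, and the call is too close in 13; that count includes this pair. In the case of one more pair from this class, no correction is applied: the difference in the gas phase is taken over in the conductor-like model of toluene, and eight times out of ten that misses by 0.7 kcal/mol or less; of the 337 ranked pairs the ranking survives in 324; the 0.3 kcal/mol of a difference compares with 1.1 kcal/mol for a reaction energy on its own: at least double; agreement between the two settings is counted; the accuracy of the continuum model is a separate matter. For this pair the rule is off by 0.5 kcal/mol, a miss within the 0.7 kcal/mol that covers eight pairs in ten; in the gas phase as in the conductor-like model of toluene, the lower reaction energy belongs to the trifluoromethyl member.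

How often such an estimate holds was counted on some computed cases of the class; for further cases it may hold less often.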